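`C[CH:8](N)[NH:4][C:2](=O)O`

A methyl group, an amino group and the hydrogen H8 sit on C8, and next to it stands N4, which bears one hydrogen and the carboxyl carbon C2, in the reaction as drawn: `C[CH:8](N)[NH:4][C:2](=O)O>>[H]/[N:4]=[C:8](/C)N.O=[CH:2]O`. What is called its class here: steps of two public data sets, computed anew, whose bonds form, break and change in order between the same elements and in the same pattern as this one's.

The reactant `C[CH:8](N)[NH:4][C:2](=O)O` is one molecule, a carbamic acid: C2 carries a carbonyl oxygen, a hydroxyl group and N4, and it bears no hydrogen. C8 is a saturated carbon with two nitrogens on it, the amino nitrogen and N4, and its remaining two neighbours are the methyl carbon and H8. The bonds C8-N4 and N4-C2 are both drawn as single bonds. H8 is bonded to C8 alone, and C2 and C8 are joined through N4 and through nothing else. The step takes this one molecule apart into two. Two bonds break: N4-C2, which cuts the carboxyl unit away from the nitrogen, and C8-H8. One bond forms, C2-H8, and C8-N4 rises to a double bond. H8 thus changes carbon, from C8 to C2. At the saddle point the reacting atoms C8, N4, C2 and H8 form a ring of four atoms. No bond to the methyl group, the amino group or the two oxygens on C2 changes, and the hydrogen on N4 remains there. The products are `[H]/[N:4]=[C:8](/C)N`, acetamidine, in which N4 bears its hydrogen and its double bond to C8, and `O=[CH:2]O`, formic acid, in which C2 bears the former H8 beside its two oxygens.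

On geometries from B3LYP-D3(BJ)/def2-SVP throughout: electronic energies in the gas phase, with barriers from the minimum at the reactant end of the path. 78.5 kcal/mol at B3LYP/def2-SVP, 77.8 kcal/mol at B3LYP-D3(BJ)/def2-SVP: this step's barrier moves by -0.7 kcal/mol between the two. In its class, 86 steps computed alike, the same change comes to -0.3 kcal/mol in the median and to between -0.7 kcal/mol and +0.2 kcal/mol in eight of ten: this step lies at the lower edge of that span. A small median move, -0.3 kcal/mol: what counts on a next step of this class computed alike is the allowance, 0.5 kcal/mol around the barrier at B3LYP/def2-SVP with the median added: it held in eight of ten or more of these steps. On this step itself 78.5 kcal/mol with the median added gives 78.2 kcal/mol, 0.4 kcal/mol from the 77.8 kcal/mol at B3LYP-D3(BJ)/def2-SVP: within that allowance; with nothing added the two barriers lie 0.7 kcal/mol apart; this step is itself among the 86 steps counted.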